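The bonds that have to be broken in `C[C:5]1=[CH:2][CH:9]=[CH:8][CH2:10][S:7](=O)(=O)[CH2:1]1>>C[C:5](/[CH:2]=[CH:9]\[CH:8]=[CH2:10])=[CH2:1].O=[S:7]=O` are C10-S7 and C1-S7, the two links that hold the sulfur atom S7 in its ring; as drawn, no bond forms between atoms that were apart. The reactant `C[C:5]1=[CH:2][CH:9]=[CH:8][CH2:10][S:7](=O)(=O)[CH2:1]1` is a seven-membered ring of six carbon atoms and one sulfur atom. Going round it from S7, the ring runs through the methylene carbon C1, the carbon C5 that bears a methyl group, the carbons C2, C9 and C8, each with one hydrogen, and the methylene carbon C10, which is bonded to S7. In this ring C2-C5 and C8-C9 are drawn double, while C1-C5, C2-C9 and C8-C10 are drawn single. S7 carries two oxygen atoms, each by a double bond, and its only bonds to carbon are those to C1 and C10. On the other side of the arrow stand two molecules: the open-chain hydrocarbon `C[C:5](/[CH:2]=[CH:9]\[CH:8]=[CH2:10])=[CH2:1]` and sulfur dioxide `O=[S:7]=O`. As drawn, from left to right, this step is a cheletropic loss of sulfur dioxide from a 2,7-dihydrothiepine 1,1-dioxide to a hexa-1,3,5-triene whose middle double bond is cis along the chain.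

Once C1-S7 and C10-S7 are broken, S7 leaves with both of its oxygen atoms as a free molecule, and C1 and C10 become the two ends of a six-carbon chain, which reads C1, C5, C2, C9, C8, C10. The drawn bonding along that chain changes throughout. C1-C5 rises to a double bond. C2-C5 drops to a single bond. C2-C9 rises to a double bond. C8-C9 drops to a single bond. C8-C10 rises to a double bond. The two carbon atoms that lose sulfur differ in their surroundings. Each of them bears two hydrogens, but C1 is bonded to C5, which carries the methyl group, whereas C10 is bonded to C8, which carries one hydrogen. The methyl group is the only substituent other than hydrogen on the carbon framework. It stays on C5 in the product, where C5 is the second atom of the chain, counted from C1, and C1 and C10 are methylene ends.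

How far a bond has come means the share that it has made of its change in Wiberg bond order between the path's two ends; energies are electronic, at B3LYP-D3(BJ)/def2-SVP, in the gas phase, counted from the minimum at the reactant end of the path. 20.0 kcal/mol is the barrier, +12.0 kcal/mol the reaction energy. At the saddle point C10-S7 measures 2.57 Å (bond order 0.18) and C1-S7 measures 2.14 Å (bond order 0.42). The 106 steps of its class, computed alike, have a median of 64% for how far the two breaking bonds have come at the saddle point, and eight of ten lie between 59% and 67%; here it is 61% on the mean: this step lies inside that span. Halved at the median of their reaction energies, +12.3 kcal/mol, these steps show a median of 63% at the saddle points of the less uphill half and of 65% in the other half: 2 points apart, the less uphill half the less far along, but step by step the tie is weak (a correlation of +0.47 between reaction energy and progress; under +0.50): in this class the two halves do not part clearly; this step is of the less uphill half. From class to class: of the 167 classes computed alike, the third whose median reaction energies are the most downhill (-107.9 kcal/mol to -35.0 kcal/mol) has its classes' saddle points at a median of 26%, the middle third 39%, the third at the uphill end (-7.8 kcal/mol to +38.4 kcal/mol) 51%; this step's class, at +12.3 kcal/mol, is of the last third; for related steps textbooks know this direction, the more downhill the earlier the saddle point, as the Hammond postulate. Eight of ten or more of the steps of this step's class keep within 5 points of its median; allow for as much on a next step of the class. On the same geometries the more reliable ωB97M-V/def2-TZVP gives this step a barrier of 37.3 kcal/mol and a reaction energy of +22.9 kcal/mol. At ωB97M-V/def2-TZVP the median reaction energy for this step's class would be about +22 kcal/mol in place of +12.3 kcal/mol.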